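`C[C:9](C)(/[CH:4]=[CH:8]/c1cccnc1)[S:5][C:1]#[N:2]`

A: C9 carries two methyl groups and S5, the sulfur of the thiocyanate group. C9 is joined to C4, C4 is double-bonded to C8, and C8 bears a pyridine ring. The step as drawn runs `C[C:9](C)(/[CH:4]=[CH:8]/c1cccnc1)[S:5][C:1]#[N:2]>>C[C:9](C)=[CH:4][C@@H:8](c1cccnc1)[N:2]=[C:1]=[S:5]`.

B: Which bonds must change?

A: N2-C8 forms and S5-C9 breaks. C9-C4 rises to a double bond, C4-C8 drops to a single bond, C1-N2 drops to a double bond, and C1-S5 rises to a double bond. At the transition state the reacting atoms form a ring of six atoms. The step drawn here, read from left to right, is a [3,3]-sigmatropic rearrangement of an allylic cyanate or thiocyanate to an isocyanate or isothiocyanate.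

B: What would one expect from these structures alone?

A: The forecaster reasoned that the six atoms would close a single cyclic transition state with no intermediate, and it expected a path in one stage. It argued that cleaving S5-C9 would place developing positive character on a tertiary, allylic carbon. The linear thiocyanate should carry negative charge over its nitrogen. The forecaster concluded that S5-C9 would run ahead of N2-C8.

B: And the position of the transition state along the path?

A: A product of greater stability should pull it toward the reactant side. An extended breaking bond should push it back, so the forecaster judged it central.

B: And the height of the barrier?

A: The forecaster reasoned that the tertiary carbon and the conjugation with the pyridine ring should lower it.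

B: Then let us follow the path in the calculation. What are the terms?

A: For the energies, what follows is electronic energy at B3LYP-D3(BJ)/def2-SVP in the gas phase, with each barrier counted from the minimum at the reactant end of the path, wherever nothing else is named. The bond orders are of Wiberg's kind, in the IAO basis.

B: Where do N2-C8 and S5-C9 stand on the climb?

A: 25% of the way along the stretch of the path in which the bonds change, the electronic energy at B3LYP-D3(BJ)/def2-SVP in the gas phase lies 9.3 kcal/mol above the minimum at the reactant end of the path; N2-C8 measures 2.69 Å (bond order 0.06), S5-C9 measures 2.45 Å (0.47).

B: Where does the transition state lie?

A: The transition state lies at 64% of the stretch of the path in which the bonds change. The blind forecast that the transition state would be central holds: early or late is judged here by the bond orders: on average the two forming and breaking bonds have come 57% of their way at the transition state (early under 40%, late over 60%), which makes it central; the place on the way, in per cent of the stretch, is a second measure.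

B: How high is the climb?

A: The calculation gives a 23.2 kcal/mol barrier in electronic energy above the minimum at the reactant end of the path at ωB97M-V/def2-TZVP//B3LYP-D3(BJ)/def2-SVP in the gas phase. Beside it stands a 14.1 kcal/mol barrier in electronic energy above the minimum at the reactant end of the path at B3LYP-D3(BJ)/def2-SVP in the gas phase. The blind forecast of 24.0 kcal/mol for the barrier in electronic energy above the minimum at the reactant end of the path at B3LYP-D3(BJ)/def2-SVP in the gas phase proved 9.9 kcal/mol too high.

B: Do S5-C9 and N2-C8 change together or one after the other?

A: The blind forecast that S5-C9 would change before N2-C8 along the path holds: along the path N2-C8 lags behind S5-C9. S5-C9 has made half of its change by 28% of the stretch of the path in which the bonds change, and N2-C8 has made half of its change by 76% of that stretch.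

B: In how many stages do the bonds change?

A: The blind forecast that the path would run in one stage holds: along the path the bonds change in one stage.

B: Where do N2-C8 and S5-C9 stand at the close of that stretch?

A: 100% of the way along the stretch of the path in which the bonds change, the electronic energy at B3LYP-D3(BJ)/def2-SVP in the gas phase lies 2.3 kcal/mol above the minimum at the reactant end of the path; N2-C8 measures 1.52 Å (bond order 0.87), S5-C9 measures 3.26 Å (0.01). From the point at 100% of that stretch the energy has 10.1 kcal/mol yet to fall to the minimum at the product end of the path. For the step as a whole, the calculation reports a reaction energy that comes to -7.8 kcal/mol in electronic energy between the minima at the two ends of the path at B3LYP-D3(BJ)/def2-SVP in the gas phase. With the geometries unchanged, a better level, ωB97M-V/def2-TZVP, gives this step a reaction energy of -1.6 kcal/mol.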